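How high is the barrier when the outer ring of this molecule swings round its bond to the central ring? Let us put the structure on the board: `[H]/N=C(\N)c1ccc2[nH]c(-c3cc([C@@H](CC(=O)O)C(=O)O)[cH:8][c:7](-[c:10]4[c:3]([OH:1])ccc(F)[cH:4]4)[c:2]3[OH:5])nc2c1`. We start with a benzimidazole whose benzo ring carries an amidine group, and whose carbon between the nitrogens holds the central benzene ring. OrbMol v2, a neural network potential, gave the structures and energies. That central ring also carries a side chain, a methine carbon bearing a carboxylic acid and a carboxymethyl arm. Atom C7 of the central ring is bonded to C10 of the outer phenol ring, and a fluorine sits on the ring carbon bonded to C4. We trace the central ring round from C7: C2 is bonded to the carbon that holds the benzimidazole, and C8 is bonded to the carbon that holds the side chain. We hold the central ring still on the board and let the outer ring swing. The motion is the passage of two joined aromatic rings through one plane. Next to the axis, C3 bears a hydroxy group, C4 bears a hydrogen, C2 bears a hydroxy group and C8 bears a hydrogen.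

The drawing leaves several things open. Which atoms meet as the rings pass, and which passage do we have in hand? How far does the bond turn, how near do the flanking groups come, and does the axis itself stretch or bend on the way?

At the transition state C3 faces C8 and C4 faces C2. Only this passage was computed, not the one that brings C3 past C2. Now we read the geometry along the path. The twist about C10-C7 moves from about 55° through 0° at the transition state to about 55°, and the dihedral angle C3-C10-C7-C2 is 180° at the transition state. Where C3 passes C8, the nearest approach is O1···H8 at 1.93 Å, and where C4 passes C2, H4···O5 closes to 1.95 Å at the transition state. The angle C10-C7-C2 moves from 121° through 123° at the transition state to 120°. In the form it leaves C10-C7 is 1.49 Å, at the transition state 1.50 Å, in the form it reaches 1.49 Å.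

We turn to the last column on the board: what does the climb cost, and how do its ends compare? Numbers mean electronic energy, gas phase, with barriers from the starting form. We write down a 7.6 kcal/mol barrier for this passage. Only one starting conformer was followed. The two minima lie 0.2 kcal/mol apart, too little to call one the lower. The potential was fitted to ωB97M-V/def2-TZVPD.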